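`COC(=O)[N-:3]/[N+:6](C)=[N:1]/C.CC(=O)O[CH:2]=[CH2:9]>>COC(=O)[N:3]1[N:6](C)[N:1](C)[CH2:9][C@@H:2]1OC(C)=O`

`CC(=O)[N-:3]/[N+:6](C)=[N:1]/C.CC(=O)O[CH:2]=[CH2:9]>>CC(=O)O[C@H:2]1[N:3](C(C)=O)[N:6](C)[N:1](C)[CH2:9]1`

Taken from left to right as drawn, the one reaction is a 1,3-dipolar cycloaddition of an azimine to an alkene and so is the other.

The single change between the two structures: the group on N3 is methoxycarbonyl in the methoxycarbonyl member and acetyl in the acetyl member. Left-hand side, both members: two separate molecules. One is the azimine, an open chain N1, N6, N3 with a methyl group on N1 and another on N6, a double bond N1-N6, a formal positive charge on N6 and a formal negative charge on N3. The other is the alkene, with a double bond C9-C2, the acetoxy group on C2, and C9 as a methylene end. Right-hand side, both members: one neutral molecule with a five-membered ring. Its ring atoms run N3, N6, N1, C9, C2. New on this side are N1-C9 and N3-C2, two bonds that form. N1-N6 drops to a single bond, C9-C2 drops to a single bond, and the formal charges on N6 and N3 are gone. Now the changed group. On the left it sits on N3, the negatively charged end of the chain; on the right it sits on N3 as a ring atom, bonded to C2 and N6. N3 is one of the atoms whose bonds change, so the group's carbonyl carbon stands directly on such an atom on both sides. The part that differs is further off: the methoxy oxygen in the methoxycarbonyl member and the methyl carbon in the acetyl member, each attached to that carbonyl carbon.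

The structures of reactants and products were optimised once, in the gas phase, and both media use them; neither the kind of energy nor the level changes: each number is an electronic reaction energy at B3LYP-D3(BJ)/def2-SVP; one definition serves both members: right-hand side less left-hand side, taken between the separate, relaxed molecules of the two sides; which member has the lower, that is the more negative, reaction energy is said only for differences above 1.0 kcal/mol.

The methoxycarbonyl member has a reaction energy of -50.1 kcal/mol in the gas phase, the acetyl member one of -51.5 kcal/mol: a difference of 1.4 kcal/mol, and the acetyl member lies lower.

In a conductor-like polarizable continuum model of acetonitrile the reaction energy of the methoxycarbonyl member is -43.7 kcal/mol and that of the acetyl member -46.2 kcal/mol; the two differ by 2.5 kcal/mol, with the acetyl member the lower.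

On paper, the acetyl member's reaction forwards and the methoxycarbonyl member's backwards add up to an exchange, whose energy is the acetyl member's reaction energy less the methoxycarbonyl member's.

The shifts from the gas phase to the conductor-like model of acetonitrile are +6.4 kcal/mol (the methoxycarbonyl member) and +5.3 kcal/mol (the acetyl member): the difference goes from -1.4 kcal/mol to -2.5 kcal/mol, a change of 1.1 kcal/mol.

Within the class (289 counted pairs from 214 reactions), the median sizes are 6.1 kcal/mol for the shift of a reaction energy and 1.0 kcal/mol for the change of a difference; in eight pairs out of ten the change stays at 1.7 kcal/mol or less; a lower member can be named in the gas phase in 224 pairs: in the conductor-like model of acetonitrile the same member is lower in 193, the other in 1, and the call is too close in 30; this pair is part of that count.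

For a pair of the class that was not counted, take the difference as it stands in the gas phase and use that value in the conductor-like model of acetonitrile: eight pairs out of ten stay within 1.7 kcal/mol; the lower member stays the lower in 193 of 224 pairs that can be ranked; one reaction energy alone shifts by 6.1 kcal/mol in the median, at least double the 1.0 kcal/mol of a difference; what is measured is the change of medium, not the error of the continuum model.

Held against that rule, this pair's difference changes by 1.1 kcal/mol, within the rule's 1.7 kcal/mol; in the gas phase as in the conductor-like model of acetonitrile, the lower reaction energy belongs to the acetyl member.

How often such an estimate holds was counted on some computed cases of the class; for further cases it may hold less often.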